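On the tetrazine `COC[c:8]1[n:4][n:11][cH:2][n:1][n:5]1`, C8 carries a methoxymethyl group and C2 carries a hydrogen, and each of these ring carbons is bonded to two ring nitrogens: N4 and N5 on C8, N1 and N11 on C2. The partner is acetylene, `[CH:3]#[CH:7]`, with one hydrogen on each of C3 and C7. Whole step as drawn: `COC[c:8]1[n:4][n:11][cH:2][n:1][n:5]1.[CH:3]#[CH:7]>>COC[C@:8]12[N:4]=[N:11][C@H:2]([N:1]=[N:5]1)[CH:7]=[CH:3]2`. The step drawn here, read from left to right, is a Diels-Alder reaction of an azine with an alkyne. Two bonds form, C8-C3 and C2-C7, both between a ring carbon of the tetrazine and an acetylene carbon. C3-C7 drops from a triple to a double bond. Inside the old ring, C8-N4, C8-N5, C2-N1 and C2-N11 each drop to a single bond, while N4-N11 and N5-N1 each rise to a double bond. New in the product `COC[C@:8]12[CH:3]=[CH:7][C@H:2]([N:11]=[N:4]1)[N:1]=[N:5]2` is a bicyclic cage: C8 and C2 are its bridgeheads, linked by three two-atom bridges. C8 now bears the methoxymethyl group, C3, N4 and N5; C2 bears hydrogen, C7, N1 and N11. Gas phase, electronic energies, barriers from the separated molecules; the geometries come from B3LYP-D3(BJ)/def2-SVP. At B3LYP-D3(BJ)/def2-SVP this step's barrier is 9.6 kcal/mol, at B3LYP-D3(BJ)/def2-TZVP 13.4 kcal/mol: a move by +3.8 kcal/mol. The moves of 182 steps computed alike in its class have the median +3.0 kcal/mol; between +2.5 kcal/mol and +4.0 kcal/mol fall eight of ten moves: this step lies inside that span. The B3LYP-D3(BJ)/def2-TZVP barrier of a next step computed alike is estimated from its B3LYP-D3(BJ)/def2-SVP barrier by adding the class's median, and 1.0 kcal/mol is the allowance: of the steps counted, eight of ten or more bear that out. If nothing is added, this step's barrier at B3LYP-D3(BJ)/def2-SVP is 3.8 kcal/mol off the one at B3LYP-D3(BJ)/def2-TZVP; with the median added the sum reads 12.6 kcal/mol and misses by 0.8 kcal/mol: within the allowance. This step is itself among the 182 steps counted.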